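`CO/[CH:9]=[CH:4]/[CH:2]=[CH:8]/COC/[CH:5]=[CH:7]/C(F)(F)F`

The bonds to be made and broken lie among six labelled carbons, C2, C4, C5, C7, C8 and C9, in this reaction: `CO/[CH:9]=[CH:4]/[CH:2]=[CH:8]/COC/[CH:5]=[CH:7]/C(F)(F)F>>CO[C@H:9]1[CH:4]=[CH:2][C@H:8]2COC[C@H:5]2[C@@H:7]1C(F)(F)F`. The step drawn here, read from left to right, is an intramolecular Diels-Alder reaction.

The starting material is a single open chain with three carbon-carbon double bonds. C9-C4 and C2-C8 are the two double bonds of the diene, joined through the single bond C4-C2. C7-C5 is the third double bond, at the far end of the chain, and all three are drawn trans. At one end of the diene, C9 carries a methoxy group and one hydrogen. At the other end, C8 carries one hydrogen and a methylene group. That methylene is bonded to the ether oxygen, the oxygen to a second methylene, and the second methylene to C5. Three atoms therefore link C8 to C5 along the chain. C5 carries one hydrogen, and C7 carries one hydrogen and a trifluoromethyl group. The inner carbons C4 and C2 carry one hydrogen each.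

Two bonds form: C9-C7 and C8-C5. No bond breaks outright, and the other changes are changes of order. C9-C4, C2-C8 and C7-C5 each drop to a single bond, and C4-C2 rises to a double bond.

The product has two rings. A six-membered carbon ring holds the one remaining double bond, at C4-C2. A five-membered ring, closed by C8-C5, holds the oxygen and both methylenes and shares that new bond with the carbon ring. The methoxy group on C9 and the trifluoromethyl group on C7 now stand on neighbouring ring carbons, and C9, C8, C5 and C7 are stereocentres as drawn.

Gas phase, electronic energies, barriers from the reactant at its lowest located minimum; the geometries come from B3LYP-D3(BJ)/def2-SVP. Between B3LYP-D3(BJ)/def2-SVP and B3LYP-D3(BJ)/def2-TZVP this step's barrier moves by +4.2 kcal/mol: from 21.2 kcal/mol to 25.4 kcal/mol. In its class, 329 steps computed alike, the same change comes to +2.9 kcal/mol in the median and to between +1.6 kcal/mol and +4.2 kcal/mol in eight of ten: this step lies at the upper edge of that span. In eight of ten or more of these steps the class's median, added to the barrier at B3LYP-D3(BJ)/def2-SVP, gave the barrier at B3LYP-D3(BJ)/def2-TZVP to within 1.3 kcal/mol: on a next step of the class computed alike allow for that much. For this step too the sum came within the allowance: 24.1 kcal/mol, 1.3 kcal/mol from its barrier at B3LYP-D3(BJ)/def2-TZVP.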